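In the nitrile oxide `N#C[C:4]#[N+:7][O-:5]`, carbon C4 carries a cyano group and is joined by a triple bond to N7. N7 bears a formal positive charge and is bonded to O5, which bears a formal negative charge. The partner is the alkene `CC[C:1](C(=O)OC)=[CH2:9]`, a methyl ester. Its substituted carbon C1 holds an ethyl group and the ester group directly, and its other alkene carbon, C9, is a methylene end with two hydrogens and no further group. The reacting carbon of the nitrile oxide and one reacting carbon of the alkene are thus the substituted ones, while N7, O5 and C9 carry no substituent. The whole change is drawn as `N#C[C:4]#[N+:7][O-:5].CC[C:1](C(=O)OC)=[CH2:9]>>CC[C@:1]1(C(=O)OC)[C:4](C#N)=[N:7][O:5][CH2:9]1`. The new bond C4-C1 forms between the carbon end of the nitrile oxide and the substituted alkene carbon. In the same step, the new bond O5-C9 forms between the oxygen end and the methylene end. The triple bond C4-N7 becomes a double bond, and the double bond C1-C9 drops to a single bond. N7-O5 is drawn as a single bond on both sides, and the formal charges on N7 and O5 are absent from the product. The product `CC[C@:1]1(C(=O)OC)[C:4](C#N)=[N:7][O:5][CH2:9]1` is an isoxazoline, a five-membered ring of C1, C4, N7, O5 and C9. Three of these ring atoms, C4, N7 and O5, come from the nitrile oxide, and two, C1 and C9, from the alkene. The cyano group stays on C4, now a ring carbon doubly bonded to N7, and its own triple bond is drawn unchanged. C1 keeps the ethyl group and the ester group and is now a ring carbon with four carbon neighbours, drawn with one configuration. C9 is a ring methylene between C1 and O5.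

A card of this reaction's class is counted over 48 reactions that we have computed ourselves, each with a path that joins its two ends; each is, as drawn, a 1,3-dipolar cycloaddition of a nitrile oxide to an alkene; all of them are computed here along the path that bonds the substituted carbon of the alkene to the carbon end of the dipole, pair a nitrile oxide with a 1,1-disubstituted alkene, and vary in the group on the nitrile oxide's carbon and in the group on the acrylate carbon that bears the ester. Energies are electronic energies at ωB97M-V/def2-TZVP//B3LYP-D3(BJ)/def2-SVP in the gas phase; a barrier counts from the separated molecules. Eight of ten barriers of the card lie between 9.2 kcal/mol and 14.7 kcal/mol; the median is 11.9 kcal/mol. Tried on its own members, each left out in turn, the median of the others misses the calculated barrier by 1.8 kcal/mol on the mean; 58% of these estimates lie within two kcal/mol. For this reaction the estimate, the median of the other members, is 11.8 kcal/mol. The calculation gives a barrier of 12.3 kcal/mol. Against the card's middle eight tenths this barrier lies inside the span. The estimate missed by 0.5 kcal/mol, too low; that is smaller than the card's mean error of 1.8 kcal/mol. At the saddle point, C4-C1: between 2.20 Å and 2.29 Å in eight of ten of the card's reactions, 2.24 Å by the card's estimate, 2.26 Å in the calculation; O5-C9: between 2.11 Å and 2.25 Å in eight of ten of the card's reactions, 2.20 Å by the card's estimate, 2.25 Å in the calculation. The saddle point is early, judged by how far the bond changes have come.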